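What does the step `CC[CH:1]=[N+:4]=[N-:8].C[CH:6]=[S:5]>>CC[C@H:1]1[N:4]=[N:8][C@H:6](C)[S:5]1` do to its two molecules, bond by bond? The ring in which the bonds change has five atoms: C1, N4, N8, C6 and S5. The step drawn here, read from left to right, is a 1,3-dipolar cycloaddition of a diazo compound to a thiocarbonyl group. On the left side stand two molecules. In the diazo compound `CC[CH:1]=[N+:4]=[N-:8]`, C1 carries an ethyl group and one hydrogen and is doubly bonded to N4; N4 bears a formal positive charge, and the terminal N8 bears a formal negative charge. In the thiocarbonyl compound `C[CH:6]=[S:5]`, C6 carries a methyl group and one hydrogen and is doubly bonded to S5. On the right side stands one molecule, the ring compound `CC[C@H:1]1[N:4]=[N:8][C@H:6](C)[S:5]1`. Two bonds are new: C1-S5 forms between the diazo carbon and the sulfur, and N8-C6 forms between the terminal nitrogen and the thiocarbonyl carbon. C1-N4 drops to a single bond. S5-C6 drops to a single bond. Both formal charges are gone on the product side. C1 and C6 are each drawn as a stereocentre in the product. A single level serves throughout, B3LYP-D3(BJ)/def2-SVP in the gas phase, for geometries and harmonic frequencies too; both reaction energies are differences between the separate, relaxed molecules of the two sides, product side less reactant side; the class is one in which two molecules become one; each species counts as an ideal gas at 1 atm, 298.15 K. This step has an electronic reaction energy of -36.2 kcal/mol; in free energy it stands at -18.1 kcal/mol: a correction of +18.1 kcal/mol. Two molecules end as one, so free motion has turned into vibration: the entropy term alone comes to +14.9 kcal/mol; zero-point energy and thermal enthalpy make up the other +3.2 kcal/mol of the correction. Class aside, over 22,021 computed steps in which two molecules become one, none larger than 28 non-hydrogen atoms, the middle one of the corrections is +18.1 kcal/mol; four in five stay between +16.1 kcal/mol and +19.7 kcal/mol; for a step whose class is not counted, that gives: electronic reaction energy plus 18.1 kcal/mol, margin 2.0 kcal/mol. That margin comes from the classes counted, most of them cycloadditions, and does not hold for every class: many steps that join two molecules add only about 15 kcal/mol. Among 71 counted steps of this class the median correction is +17.6 kcal/mol; +16.5 kcal/mol to +18.5 kcal/mol holds four in five; this step's own correction lies inside that range. The reaction energy in free energy of a further step of this class is estimated by its electronic reaction energy plus 17.6 kcal/mol, the margin being 1.1 kcal/mol, that range's farthest reach from its median; both margins are on the correction between the two kinds of energy, neither on the level's own error. For this step the coarser estimate, -18.1 kcal/mol, meets the computed value to the tenth. The class's rule yields -36.2 kcal/mol plus 17.6 kcal/mol, that is -18.6 kcal/mol, and leaves 0.5 kcal/mol to the computed -18.1 kcal/mol: inside the class's margin of 1.1 kcal/mol; here the coarser rule comes nearer.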